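This case is best read from the drawing, and the cyclobutyl member serves as the model: `CC[CH:4]=[N+:6]=[N-:3].C[C:8]#[C:5]C1CCC1>>CC[C@H:4]1[N:6]=[N:3][C:8](C)=[C:5]1C1CCC1`. The two partners are `CC[CH:4]=[N+:6]=[N-:3]` and `C[C:8]#[C:5]C1CCC1`. In the diazo partner, C4 carries an ethyl group and one hydrogen, and the chain runs from C4 through N6 to N3 at its end. In the alkyne, C8 carries a methyl group and C5 carries the cyclobutyl ring.

Two bonds form, C4-C5 and N3-C8, and in the drawing no bond breaks. C4-N6 drops to a single bond. C5-C8, drawn triple, drops to a double bond. The reacting atoms C4, N6, N3, C8 and C5 form a ring of five atoms at the transition state. The ring of the product `CC[C@H:4]1[N:6]=[N:3][C:8](C)=[C:5]1C1CCC1` has the ethyl group on C4, the methyl group on C8 and the cyclobutyl ring on C5.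

All of this is common to the five members. The diazo partner stays the same, the methyl group stays on C8, and each member is one reaction step. The group on C5 is what varies. Beside the cyclobutyl alkyne stand the propyl alkyne `C[C:8]#[C:5]CCC`, the 1,3-dioxolan-2-yl alkyne `C[C:8]#[C:5]C1OCCO1`, the isopropyl alkyne `C[C:8]#[C:5]C(C)C` and the acetoxymethyl alkyne `C[C:8]#[C:5]COC(C)=O`. In every member the varied group is bonded directly to a reacting atom, the alkyne carbon that receives the new bond from C4. Its far partner C8, which receives the new bond from N3, keeps the methyl group throughout.

The drawings allow two groupings. By composition, the cyclobutyl, propyl and isopropyl groups hold carbon and hydrogen alone, while the other two hold oxygen. In the 1,3-dioxolan-2-yl group, two ring oxygens are bonded to the carbon attached to C5. In the acetoxymethyl group, one oxygen of the ester is bonded to the methylene attached to C5. By branching, the carbon attached to C5 carries one hydrogen in the cyclobutyl, isopropyl and 1,3-dioxolan-2-yl groups, and two hydrogens in the propyl and acetoxymethyl groups. The two groupings cut across each other. How high is the barrier in each member, and does either grouping sort the values?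

As to the energies, the setting, unless another is named: electronic energy, ωB97M-V/def2-TZVP//B3LYP-D3(BJ)/def2-SVP, the gas phase, with a barrier measured from the complex of the two partners. Among the members that hold carbon and hydrogen alone, the barrier in electronic energy above the complex of the two partners at ωB97M-V/def2-TZVP//B3LYP-D3(BJ)/def2-SVP in the gas phase for the cyclobutyl member, 20.0 kcal/mol, and that for the propyl member, 20.6 kcal/mol, are about the same. Turning to a pair that shares the branched carbon on C5, the barrier in electronic energy above the complex of the two partners at ωB97M-V/def2-TZVP//B3LYP-D3(BJ)/def2-SVP in the gas phase for the 1,3-dioxolan-2-yl member, 17.7 kcal/mol, is lower than that for the isopropyl member, 20.5 kcal/mol. The remaining member comes with a 19.0 kcal/mol barrier in electronic energy above the complex of the two partners at ωB97M-V/def2-TZVP//B3LYP-D3(BJ)/def2-SVP in the gas phase for the acetoxymethyl member. The five values span a range of 2.9 kcal/mol between the lowest and the highest value of the barrier in electronic energy above the complex of the two partners at ωB97M-V/def2-TZVP//B3LYP-D3(BJ)/def2-SVP in the gas phase in the series.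

The open matter is which other quantity changes from member to member along with these values, and the quantities are best taken one at a time. The geometry of the saddle point comes first, then the energy of the whole step. For what concerns the new bonds, bond orders are Wiberg bond orders in the IAO basis, at B3LYP-D3(BJ)/def2-SVP. How far has the ring closure come at the saddle point in each member? The transition state is early in all five members. The optimised structures give C4-C5 at 2.28 Å and N3-C8 at 2.35 Å at the transition state of the 1,3-dioxolan-2-yl member, and C4-C5 at 2.30 Å and N3-C8 at 2.32 Å at the transition state of the isopropyl member. In the other three, the calculation has C4-C5 at 2.27 Å and N3-C8 at 2.32 Å at the transition state of the cyclobutyl member, C4-C5 at 2.27 Å and N3-C8 at 2.34 Å at the transition state of the propyl member and C4-C5 at 2.28 Å and N3-C8 at 2.34 Å at the transition state of the acetoxymethyl member.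

Progress in bond order offers a second view of the same two bonds, here for the pair already set side by side. C4-C5 stands at 28% of its change in bond order at the transition state of the 1,3-dioxolan-2-yl member, and N3-C8 stands at 22% of its change in bond order. C4-C5 stands at 28% of its change in bond order at the transition state of the isopropyl member, and N3-C8 stands at 22% of its change in bond order.

The remaining question concerns the two ends of the path, the separated structures of the drawing being replaced here by the minima on either side of the saddle point. How much energy does each member release on going from one minimum to the other? In rising order of the reaction energy in electronic energy between the minima at the two ends of the path at ωB97M-V/def2-TZVP//B3LYP-D3(BJ)/def2-SVP in the gas phase: the 1,3-dioxolan-2-yl member, -56.0 kcal/mol, and the acetoxymethyl member, -55.9 kcal/mol, about the same; the cyclobutyl member, -54.0 kcal/mol; the propyl member, -52.7 kcal/mol, and the isopropyl member, -52.6 kcal/mol, about the same. Does the reaction energy go along with the barrier here? Among the five members, in every pair that differs in both, the lower barrier in electronic energy above the complex of the two partners at ωB97M-V/def2-TZVP//B3LYP-D3(BJ)/def2-SVP in the gas phase goes with the lower reaction energy between the minima at the two ends of the path; in one further pair the barrier differs though the reaction energy does not.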